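How high is the barrier in this palladium step? Start from the drawing.

`[Pd:2]([C@H:1](C(=O)OC)[CH2:6]c1c([C@H]2SCC(=O)N2c2ccncc2)c(Cl)ccc1)(<-[C:5]1N(C=CN1C(C)C)C(C)C)[Br:3]>>[PdH:2]<-1(<-[C:5]2N(C(C)C)C=CN2C(C)C)([Br:3])<-[CH:1](=[CH:6]1c1cccc(c1[C@@H]1N(c2ccncc2)C(CS1)=O)Cl)C(=O)OC`

The step is the loss of a beta hydrogen from a palladium alkyl to the metal. An arrow in the drawing marks a ligand atom that lends electrons to the metal, and neighbouring carbons with arrows are held side-on as one unit. Behind both energies and geometries stands a neural network potential, OrbMol v2. In the starting complex Pd2 bears a diisopropyl imidazolylidene carbene and bromide. C1 carries the ester, and C6 carries an aryl ring with a thiazolidinone ring beside the point of attachment and chlorine next along; a pyridyl group sits on the nitrogen of the thiazolidinone. By the drawing, Pd2-H6 forms, and C6-H6 breaks; C6 joins Pd2 as part of the bound alkene. Though it is not drawn, at the start H6 and C6 are already held by Pd2, an agostic contact.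

A forecaster, given the structures, the kind of step and a remark on the starting form but no number, reasoned that H6 already leaned on the metal opposite bromide, with much of the cost of bringing it to palladium paid, which pointed to a small barrier. The carbene, a strong donor, kept the metal electron-rich and helped it push into the C6-H6 antibonding orbital, while the weakly influencing bromide opposite let the new bond form easily. The forecaster also counted on C6 being benzylic, and on the new double bond gaining conjugation with the aryl ring and the ester. Against this, the ortho-substituted aryl ring crowded C6 and might hinder its planarising at the saddle, and the ester on C1 made the palladium-alkyl bond fairly strong. The product was pictured as a hydride holding an electron-poor alkene opposite the carbene, held well by the rich metal, yet a strong carbon-hydrogen bond and a carbon-metal bond were traded for a hydride and a side-on contact, and the earlier contact was lost, which suggested a slightly uphill step. The saddle was judged fairly late, with the palladium-hydrogen bond almost formed and C6-H6 well stretched.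

Now for the calculation. OrbMol v2 was fitted to ωB97M-V/def2-TZVPD; a small network taught at this level on similar steps corrected its electronic energies. The electronic energies contain no zero-point energy, and a hydrogen moves in this step. Barriers count from the starting form, as gas-phase electronic energy. The calculation gives a saddle point 3.8 kcal/mol above the start. The path was traced from a single initial conformer. For the barrier the forecast stood at 6.0 kcal/mol, 2.2 kcal/mol too high. The step ends 1.8 kcal/mol above its start. For end minus start the forecast stood at 3.0 kcal/mol, 1.2 kcal/mol too high. In one direction, forward or back, the barrier lies near the method's error.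

Now the geometry. C6-H6 is 1.21 Å in the starting form and 1.69 Å at the top of the barrier. The guess for C6-H6 at the saddle point, 1.50 Å, proved 0.19 Å too short. Pd2-H6 runs from 1.55 Å at the top of the barrier to 1.54 Å in the final form. For Pd2-H6 in the transition structure the forecast stood at 1.59 Å, 0.04 Å too long. Pd2-C6 is 2.27 Å in the starting form and 2.22 Å at the top of the barrier. Pd2-C1 runs from 2.05 Å in the starting form to 2.13 Å at the top of the barrier and to 2.21 Å in the final form. C1-C6 comes to 1.41 Å at the top of the barrier, against 1.48 Å in the starting form and 1.38 Å in the final form. At the top of the barrier Pd2-C5 stands at 2.04 Å; it is 2.07 Å in the starting form and 2.00 Å in the final form. Pd2-Br3 goes from 2.44 Å through 2.50 Å at the top of the barrier to 2.54 Å. At the end the two groups on the bound alkene stand on one side of the double bond. At the start C1 stands across Pd2 from C5, at the end the former H6 from Br3, and no rearranged form was calculated.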